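Bonds to make and break in `[CH3:7][OH:8].FC(F)(F)[C:4](c1ccccn1)=[O:3]>>[CH2:7]=[O:8].FC(F)(F)[C@H:4](c1ccccn1)[OH:3]`: H7-C4 and H8-O3 form, H7-C7 and O8-H8 break. The step drawn here, read from left to right, is an uncatalysed transfer of two hydrogens from an alcohol to a carbonyl group.

The alcohol is methanol, `[CH3:7][OH:8]`, and it gives up both hydrogens. H7 sits on carbon, on C7, and H8 sits on oxygen, on O8. C7 carries two other hydrogens with no labels, and these stay on C7. O8 has nothing on it but C7 and H8.

The carbonyl partner is the ketone `[O:3]=[C:4](c1ccccn1)C(F)(F)F`. Its C4 is double-bonded to O3 and bears two groups, a trifluoromethyl group and a pyridine ring. The ring is attached to C4 through the ring carbon right next to the ring nitrogen, which puts that nitrogen two bonds away from C4. The three fluorines sit on the carbon next to C4. Neither the ring nitrogen nor any fluorine carries a label, and no bond to them changes. O3 bears nothing but C4.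

Now atom by atom. H7 moves from C7 to C4, and H8 moves from O8 to O3. So the hydrogen taken from carbon goes to carbon, and the hydrogen taken from oxygen goes to oxygen. In the same step C7-O8 rises to a double bond and C4-O3 drops to a single bond.

That leaves two products. One is formaldehyde, `[CH2:7]=[O:8]`: C7 with its two unnamed hydrogens, double-bonded to O8. The other is the secondary alcohol `[OH:3][C@@H:4](c1ccccn1)C(F)(F)F`. Its C4 now holds four different things: the former H7, the oxygen O3 with the former H8 on it, the trifluoromethyl group and the pyridine ring. That makes C4 a stereocentre, which the ketone does not have, and it is drawn as one configuration. The trifluoromethyl group and the pyridine ring come through with their own bonds as they were.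

Note to self, the question for this step: between these two ends, where on the path does the saddle point lie, and where does that put this step among its own kind?

Energies are electronic, at B3LYP-D3(BJ)/def2-SVP in the gas phase, counted from the complex of the two partners; how far a bond has come means the share made of its change in Wiberg bond order between the path's two ends. The step has a barrier of 27.1 kcal/mol and a reaction energy of -2.1 kcal/mol. At the saddle point H7-C4 measures 1.34 Å (bond order 0.46), H8-O3 measures 1.20 Å (bond order 0.43), H7-C7 measures 1.35 Å (bond order 0.46) and O8-H8 measures 1.18 Å (bond order 0.44). There the four forming and breaking bonds have come 51% of their way on the mean; in its class, 125 steps computed alike, the median is 51% and eight of ten lie between 48% and 53%: this step lies inside that span. Cut in two at their median reaction energy, +6.0 kcal/mol, these steps part so: the less uphill half has its saddle points at a median of 50%, the other half at 52%: in this class the bonds have come less far at the saddle points of the less uphill steps; this step is of the less uphill half. Three classes, computed alike and ordered by their median reaction energies, each with that median and, behind it, the median of how far the bonds have come at its saddle points: 65 steps of the kind a 1,5-electrocyclisation of a C-vinyl nitrile ylide: -42.9 kcal/mol, 25%; 76 steps of the kind a ring closure of an alpha-diazoimine to a 1,2,3-triazole: -20.9 kcal/mol, 20%; this step's own class, 125 steps: +6.0 kcal/mol, 51%. On a next step of this step's class allow for 3 points to either side of the class's median: eight of ten or more of its steps lie within that; less far the less uphill that next step is.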